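`C[C:2]#[C:9]C.C[B:7](Cl)[Cl:8]`

The bonds to be made and broken are C2-B7, C9-Cl8 and B7-Cl8, labelled on this drawing: `C[C:2]#[C:9]C.C[B:7](Cl)[Cl:8]>>C/[C:2](=[C:9](\C)[Cl:8])[B:7](C)Cl`. The step drawn here, read from left to right, is a haloboration of an alkyne, boron and the halogen adding to one side over four centres. The alkyne `C[C:2]#[C:9]C` is a four-carbon chain with its triple bond between C2 and C9 and one methyl group on each of those carbons. The boron compound `C[B:7](Cl)[Cl:8]` has B7 bonded to a methyl group and two chlorines, one of them Cl8. Cl8 passes from B7 to C9: B7-Cl8 breaks and C9-Cl8 forms. The new bond C2-B7 forms at the other alkyne carbon. The triple bond C2-C9 of the alkyne is a double bond in the product `C[B:7](Cl)/[C:2](C)=[C:9](/C)[Cl:8]`. There C2 bears B7 and a methyl group, and C9 bears Cl8 and a methyl group. The two methyl groups stand on the same side of that double bond. As its zero a barrier has the separated molecules; a solvent model enters by single points alone, on the geometries optimised in the gas phase; one level serves throughout, B3LYP-D3(BJ)/def2-SVP, and the energies are electronic. The barrier of this step is 10.8 kcal/mol in the gas phase, 8.9 kcal/mol in a conductor-like polarizable continuum model of toluene, a shift of -1.9 kcal/mol with the change of medium. In the class as counted, 87 steps, the barrier shifts by a median of -1.9 kcal/mol, in eight of ten steps by -3.0 kcal/mol to -0.9 kcal/mol; this step, itself counted, lies within that span. When a further step of the class is taken up, take 1.9 kcal/mol off its barrier in the gas phase to estimate the one in the conductor-like model of toluene, plus or minus 1.1 kcal/mol, the span's greatest distance from the median; the margin speaks of the shift alone and leaves open whether the continuum model is right; the margin of this class is larger than half of its median shift (1.1 kcal/mol against 1.9 kcal/mol): in eight of ten counted steps the barrier shifts the same way, by -3.0 kcal/mol at one end and -0.9 kcal/mol at the other, so the class gives the direction and not the size. Put to this step, the rule gives 10.8 kcal/mol less 1.9 kcal/mol, or 8.9 kcal/mol: to the tenth the barrier computed in the conductor-like model of toluene; with nothing taken off the gap would be 1.9 kcal/mol.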